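Notes to self on the methane loss from `[CH3:7][CH:4]1C(=O)N[C:1](C)(C)[C:9]1=O`. Start with what is drawn. The reactant is a five-membered ring holding a nitrogen, an amide carbonyl, and a ketone carbonyl at C9. C4 sits between the two carbonyl carbons and carries the hydrogen H4 and the methyl carbon C7. C1 is the ring carbon with two methyl groups; it is bonded to the ring nitrogen and to C9. The products are `CC1(C)NC(=O)C1=C=O` and methane, `C`. With labels the whole thing is `C[C:1]1(C)NC(=O)[CH:4]([CH3:7])[C:9]1=O>>C[C:1]1(C)NC(=O)[C:4]1=[C:9]=O.[CH4:7]`.

Bookkeeping of bonds. C4-H4 breaks and C4-C7 breaks, while C7-H4 forms; that is the methane. In the ring, C1-C9 breaks and C1-C4 forms, so the product ring is four-membered and C9 ends up outside it, as the middle carbon of a ketene unit on C4.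

What would one expect from the structures alone? The forecaster reasoned that pulling methane off a saturated carbon should be very costly, since neither leaving fragment was thought to be activated, a mistaken premise, as H4 is activated by being α to both carbonyl groups. It reasoned that only the two neighbouring carbonyl groups could support the depleted centre left at C4. The forecaster pictured C1 then migrating over to C4, with C1-C9 expected to lengthen before C1-C4 closes. The forecaster judged the product side to be high in energy, so the transition state should be late, with the methane largely made and the ring partly contracted. The forecaster thought the methane loss and the skeletal shift were sequential in character, so the path should show two stages despite having a single transition state. On those grounds the barrier was expected to be very high.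

Now the calculation. Conventions once: what follows is electronic energy at B3LYP-D3(BJ)/def2-SVP in the gas phase wherever nothing else is named, with each barrier counted from the minimum at the reactant end of the path; and bond orders are Wiberg bond orders in the IAO basis.

The place to look is the top of the path, and there the things to check are the methane atoms H4 and C7 against the two ring bonds at C1. In the computed path, 43% into the stretch of the path in which the bonds change, the electronic energy at B3LYP-D3(BJ)/def2-SVP in the gas phase stands at 93.9 kcal/mol above the minimum at the reactant end of the path; C7-H4 is 1.14 Å long (bond order 0.79), C1-C4 is 2.17 Å long (0.26), C4-H4 is 1.62 Å long (0.17), C1-C9 is 1.81 Å long (0.53), C4-C7 is 2.59 Å long (0.11). This is the saddle point itself: the transition state lies at 43% of the stretch of the path in which the bonds change.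

The height of that point, as the path has it, is a barrier of 93.9 kcal/mol in electronic energy above the minimum at the reactant end of the path at B3LYP-D3(BJ)/def2-SVP in the gas phase. A single-point energy on the same geometry yields a barrier of 99.1 kcal/mol in electronic energy above the minimum at the reactant end of the path at ωB97M-V/def2-TZVP//B3LYP-D3(BJ)/def2-SVP in the gas phase. About the height, the blind forecast of 95.0 kcal/mol for the barrier in electronic energy above the minimum at the reactant end of the path at B3LYP-D3(BJ)/def2-SVP in the gas phase was 1.1 kcal/mol too high, which counts as a hit.

Where on the reaction coordinate does that leave the saddle point? The blind forecast that the transition state would be late holds: judged by how far the bond changes have come, the transition state is late.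

Next question: do the methane bonds and the ring bonds change in some sequence? For the methyl departure against the ring opening, along the path C4-C7 changes before C1-C9. For the new bond of methane against the ring closure, along the path C1-C4 lags behind C7-H4. The midpoints give the detail: C4-C7 reaches half of its change at 17% of the stretch of the path in which the bonds change, and C1-C4 reaches half of its change at 64% of that stretch.

On the two bonds at C1 taken as a pair, the blind forecast that C1-C9 would change before C1-C4 along the path has the numbers leaning in its favour: the bond orders at the saddle point put C1-C9 ahead, though the lead is not wide enough on every measure for a firm call.

Shape of the path as a whole: the forecast that the path would run in two stages does not hold: along the path the bonds change in one stage.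

Finally the product end, where the thing to look at is the contact between C1 and C4 in the contracted ring and the distance of the methane from C4. Close to the end of the bond changes, 98% into the stretch of the path in which the bonds change, the electronic energy at B3LYP-D3(BJ)/def2-SVP in the gas phase stands at 65.2 kcal/mol above the minimum at the reactant end of the path; C7-H4 is 1.10 Å long (bond order 0.97), C1-C4 is 1.65 Å long (0.77), C4-H4 is 2.52 Å long (0.00), C1-C9 is 2.21 Å long (0.10), C4-C7 is 3.19 Å long (0.00).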